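Notes to self on this step: `N1(CCN(CC1)C)c1nc(c([c:7](n1)[Cl:4])OC)NC1CCCC1.c1cc[n-:6]c1>>C1CN(C)CCN1c1n[c:7](c(OC)c(n1)NC1CCCC1)-[n:6]1cccc1.[Cl-:4]`.

The forecaster's first thought on seeing it: C7 should be activated by the ring nitrogen next to it and, less directly, by the second ring nitrogen. The change drawn is an attack of an anion on a halogen-bearing aromatic carbon.

The substrate has a six-membered ring holding two nitrogens. C7 in that ring bears the chlorine, with a ring nitrogen on one side and the carbon with the methoxy group on the other. The remaining two ring carbons carry a cyclopentylamino group and a methylpiperazinyl group, the latter between the two ring nitrogens. The pyrrolide is a five-membered ring with the negative charge on its nitrogen. That nitrogen is N6. C7-N6 forms and C7-Cl4 breaks.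

The forecaster reasoned that the piperazinyl and cyclopentylamino groups would donate strongly and leave the ring unusually electron-rich. It judged that the pyrrolide would be a stabilised anion with its charge shared around its ring. It assumed that ion-dipole contacts would hold the partners, and that the anion might have to give these up to reach C7. It expected chloride to be a good leaving group. Because the ring would resist taking up charge and the anion would be stabilised, the forecaster expected substantial formation of C7-N6 at the transition state. It also expected clear departure of chloride there, with C7-Cl4 visibly stretched. For the barrier, it reasoned that the donor groups, the delocalized anion and the lost contacts would all add height.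

Now the calculation. One convention: values are gas-phase electronic energy, counted from the partners' complex, if nothing else is said. Both energies and geometries come from a neural network potential, OrbMol v2.

The height of this step comes out as a barrier of 17.1 kcal/mol. The blind forecast of 21.0 kcal/mol for the barrier came out 3.9 kcal/mol too high. For the step as a whole, the computation returns a reaction energy of -42.4 kcal/mol from the first minimum to the last, where the products lie together as one complex. The barrier comes from one starting conformer.

On to the two bonds. GFN2-xTB provided both the charges and the Wiberg bond orders. The optimised product has a C7-N6 length of 1.42 Å at the end of the path, and the saddle point has a C7-N6 length of 1.98 Å in the transition state. The forecast of 1.85 Å for C7-N6 came out 0.13 Å too short. In the same picture the bond carries a bond order of 0.40 for C7-N6. Over at the chlorine, the saddle point has a bond order of 0.89 for C7-Cl4. The reactant has C7-Cl4 measuring 1.75 Å at the path's start, and the saddle point has C7-Cl4 at 1.78 Å at the saddle point. The guess of 2.15 Å for C7-Cl4 was 0.37 Å too long. The potential approximates ωB97M-V/def2-TZVPD. The energy of the saddle point was lowered by three tenths of a kcal/mol, to match DFT on like steps.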